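`N#CC[C@H:5]1[CH2:6][C:8](c2ccccc2)=[N:9]1`

Notes to self: one ring opening, two imine names at the far side.

The starting molecule is a four-membered ring of three carbons and one nitrogen. C8 carries the phenyl group and is drawn with a double bond to N9. C5, the other neighbour of N9, carries a hydrogen and a cyanomethyl arm, and C6 is the ring methylene between C5 and C8. The E-imine path is drawn from `N#CC[C@H:5]1[CH2:6][C:8](c2ccccc2)=[N:9]1`, the Z-imine path from `N#CC[C@@H:5]1[CH2:6][C:8](c2ccccc2)=[N:9]1`; the two drawings differ only in the stereo mark at C5. They are mirror images, and either enantiomer can take either path.

The list of changing bonds is the same for both paths. C6-C5 breaks. C6-C8 rises to a double bond, N9-C5 rises to a double bond, and C8-N9 drops to a single bond. Written out for the E-imine path, that is `N#CC[C@H:5]1[CH2:6][C:8](c2ccccc2)=[N:9]1>>N#CC/[CH:5]=[N:9]/[C:8](c1ccccc1)=[CH2:6]`. In the open chain, C6 is a terminal methylene on C8, C8 keeps the phenyl group and its link to N9, and C5 keeps the cyanomethyl arm. The products are `C=C(/N=C/CC#N)c1ccccc1` and `C=C(/N=C\CC#N)c1ccccc1`: same atoms in the same sequence, and the fork lies in the name of the imine alone.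

For the bonds below, bond orders are Wiberg bond orders in the IAO basis, at B3LYP-D3(BJ)/def2-SVP. What is open? How long is C6-C5 at each transition state, what share of its change in bond order has it made there, and how high is each barrier?

Start with the E-imine path. The optimised structure shows a C6-C5 distance of 2.12 Å at the E-imine transition state. C6-C5 stands at 45% of its change in bond order.

Now the same two questions on the Z-imine path. The computed structure has a C6-C5 distance of 2.16 Å at the Z-imine transition state. C6-C5 stands at 48% of its change in bond order.

Now for energies: energies are given in electronic energy at ωB97M-V/def2-TZVP//B3LYP-D3(BJ)/def2-SVP in the gas phase, unless something else is named, and a barrier is counted from the reactant at its lowest located minimum. How high are the two barriers? Going from the E-imine path to the Z-imine path raises the barrier in electronic energy above the reactant at its lowest located minimum at ωB97M-V/def2-TZVP//B3LYP-D3(BJ)/def2-SVP in the gas phase by 6.0 kcal/mol, from 37.2 kcal/mol to 43.2 kcal/mol. For the fork itself, the E-imine path is favoured over the Z-imine path, of the paths computed.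

What sets the two transition states apart? Take the breaking bond on its own, length as the opening question: C6-C5 at the E-imine transition state, 2.12 Å, is shorter than that bond at the Z-imine transition state, 2.16 Å. Then the share of the change in bond order: the share of its change in bond order that C6-C5 has made at the E-imine transition state, 45%, and that at the Z-imine transition state, 48%, are about the same.

Where does each transition state sit along its path? The transition state is central in both paths.

And where do the two open chains lie relative to the ring? The reaction energy in electronic energy between the separate, relaxed molecules of the two sides at ωB97M-V/def2-TZVP//B3LYP-D3(BJ)/def2-SVP in the gas phase on the Z-imine path, 5.0 kcal/mol, is higher than that on the E-imine path, 2.8 kcal/mol.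

Last, the pair of barriers once more, this time from the geometry's own level: the barrier in electronic energy above the reactant at its lowest located minimum at B3LYP-D3(BJ)/def2-SVP in the gas phase on the E-imine path, 34.2 kcal/mol, is lower than that on the Z-imine path, 39.6 kcal/mol.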